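`[F:9][C:7][F:5].CCOC(=O)C(C)(C)[C:3]#[CH:1]`

Note to self: start from what hangs on the reacting atoms. On the carbene side, C7 of `[F:9][C:7][F:5]` carries two fluorines, F9 and F5, and no other substituent. On the alkyne side, `CCOC(=O)C(C)(C)[C:3]#[CH:1]`, the terminal carbon C1 carries one hydrogen, and the internal carbon C3 is bonded to a carbon that bears two methyl groups and an ethyl ester group. The product as drawn is `CCOC(=O)C(C)(C)[C:3]1=[CH:1][C@@:7]1([F:9])[F:5]`. As drawn, from left to right, this step is an addition of a singlet carbene to an alkyne (a cyclopropene forms).

Two bonds form, C7-C1 and C7-C3, and both start from C7. C1-C3 is drawn triple in the alkyne and double in the product. C7 has two neighbours in the carbene and four in the product. C1, C3 and C7 make up a three-membered ring in the product, with the carbon-carbon double bond inside that ring. The ester carbonyl carbon stands two bonds from C3.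

Barriers are told in electronic energy, at B3LYP-D3(BJ)/def2-SVP; a solvent model enters by single points alone, on the geometries optimised in the gas phase; as its zero a barrier has the separated molecules. The barrier of this step is 2.4 kcal/mol in the gas phase, 3.7 kcal/mol in a conductor-like polarizable continuum model of acetonitrile; the shift with the change of medium is +1.3 kcal/mol. Across the 101 steps counted in this class, the median shift of the barrier is +1.3 kcal/mol; eight of ten lie between +0.9 kcal/mol and +1.7 kcal/mol; this step, itself counted, lies within that span. As for a further step of this class, the class's rule gives that step's barrier in the conductor-like model of acetonitrile as the one in the gas phase plus 1.3 kcal/mol, in most cases within 0.4 kcal/mol, the span's greatest distance from the median; what the margin covers is the shift's spread among the counted steps, not a model's error. Put to this step, the rule gives 2.4 kcal/mol plus 1.3 kcal/mol, or 3.7 kcal/mol: to the tenth the barrier computed in the conductor-like model of acetonitrile; without the 1.3 kcal/mol of the rule the gap is 1.3 kcal/mol.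

How often such an estimate holds was counted on some computed cases of the class; for further cases it may hold less often.

B3LYP-D3(BJ)/def2-SVP puts this step's gas-phase barrier too low: on the same geometries ωB97M-V/def2-TZVP gives 9.9 kcal/mol.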